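Notes to self on the neopentyl isocyanide rearrangement. What the forecaster could see: the drawn reactant `CC(C)(C)[CH2:7][N+:4]#[C-:2]`, the drawn product `CC(C)(C)[CH2:7][C:2]#[N:4]`, the two bonds that change, and the method and medium to be used. What it could not see: any energy, any length, any bond order from the calculation itself.

Reading the structures is quick. C7 is a methylene carbon carrying a tert-butyl group on one side and N4 on the other. N4 carries a formal positive charge and is triply bonded to the terminal C2, which carries a formal negative charge. In the product C7 is attached to C2, and N4 is the terminal atom of the cyano group. So the C7-N4 bond breaks, the C7-C2 bond forms, and the methylene carbon moves from one end of the triple bond to the other.

Now the forecast. The forecaster pictured C7 bridging N4 and C2 at the transition state, partly bonded to both. It reasoned that the climb would cost a good deal, since the triple bond would have to bend and C7 would have to give up much of its bond to nitrogen before getting anything back from carbon. The forecaster thought the tert-butyl group would ease the migration a little compared with a simpler alkyl group, and it expected no penalty from that group's size because it sits one atom away from the bridge. On position, the forecaster argued that a product much more stable than the reactant should put the transition state on the reactant side, that is, early. The two bridging distances were expected to be close to each other, with the forming bond to C2 expected to be the longer of the pair.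

On to the computed geometry. At the start of the path the optimised structure has C7-N4 at 1.42 Å at the reactant end of the path, and the nitrile end has C7-C2 at 1.46 Å at the product end of the path. At the saddle point the breaking bond comes out as C7-N4 at 1.87 Å at the transition state. For this distance, the forecast of 1.85 Å for C7-N4 came out 0.02 Å too short, which counts as a hit. The other side of the bridge has C7-C2 at 1.82 Å. The forecast of 1.95 Å for C7-C2 came out 0.13 Å too long, which counts as a hit. The saddle point carries a single imaginary frequency of 453i cm-1, and the path has a single stage.

Energies need a convention: unless something else is named, an energy here is an electronic energy at ωB97M-V/def2-TZVP on geometries from B3LYP-D3(BJ)/def2-SVP in the gas phase, and a barrier is counted from the minimum at the reactant end of the path. The two ends of the path are linked by a reaction energy in electronic energy between the minima at the two ends of the path at ωB97M-V/def2-TZVP//B3LYP-D3(BJ)/def2-SVP in the gas phase that comes to -20.6 kcal/mol. The calculation finds a barrier of 38.5 kcal/mol in electronic energy above the minimum at the reactant end of the path at ωB97M-V/def2-TZVP//B3LYP-D3(BJ)/def2-SVP in the gas phase. As to that height, the blind forecast of 37.0 kcal/mol for the barrier in electronic energy above the minimum at the reactant end of the path at ωB97M-V/def2-TZVP//B3LYP-D3(BJ)/def2-SVP in the gas phase came out 1.5 kcal/mol too low, which counts as a hit.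

Where on the path does the saddle point sit? A definition is needed: by bond order is meant the Wiberg bond order in the IAO basis, by charge the IAO charge, at B3LYP-D3(BJ)/def2-SVP. In those terms C7-C2 has covered 48% of the way to its product bond order at the transition state, and C7-N4 has covered 57% of the way to its product bond order. Averaged over the pair, the two forming and breaking bonds have made 53% of their change in bond order on average. On the position, then: the blind forecast that the transition state would be early does not hold: the saddle point is central.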